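`CC(=O)[N-:8]/[N+:5](C)=[N:9]/C.Br[C:2]#[CH:4]>>CC(=O)[N:8]1[N:5](C)[N:9](C)[C:2](Br)=[CH:4]1`

`C/[N:9]=[N+:5](\C)[N-:8]C(=O)C(F)(F)F.Br[C:2]#[CH:4]>>C[N:9]1[N:5](C)[N:8](C(=O)C(F)(F)F)[CH:4]=[C:2]1Br`

The two reactions drawn here belong to one class: read from left to right, each is a 1,3-dipolar cycloaddition of an azimine to an alkyne.

The single change between the two: the group on N8 is acetyl in the acetyl member and trifluoroacetyl in the trifluoroacetyl member, with three fluorines where the acetyl group has three hydrogens on its methyl carbon. Everything else is identical. The azimine is a chain of three nitrogens, N8-N5-N9. N8 carries the formal negative charge and the group that varies, N5 carries the formal positive charge and a methyl group, and N9 carries a methyl group and is double-bonded to N5. The partner is a bromoalkyne: C2 bears the bromine, C4 bears the hydrogen, and the two are joined by a triple bond.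

Bonds, the same for both members: N9-C2 forms and N8-C4 forms, so the ends of the chain close onto the two alkyne carbons. N9-N5 drops to a single bond. C2-C4, triple in the alkyne, is a double bond in the product. No bond is drawn as breaking. Note for later: the changed group stands directly on N8, an atom that gains a bond. Each product is a neutral five-membered ring of N8, N5, N9, C2 and C4, with bromine on C2, hydrogen on C4, methyl groups on N5 and N9, and the member's own group still on N8.

The two barriers have the same kind of zero: the separated molecules; no structure is optimised anew for the other kind of energy: geometries and harmonic frequencies are those of B3LYP-D3(BJ)/def2-SVP; the barriers are given at B3LYP-D3(BJ)/def2-SVP, in the gas phase, all of them; a gap is called only where it is larger than 1.0 kcal/mol; a free energy here means 298.15 K and an ideal gas at 1 atm for every molecule; from two separated molecules a barrier in free energy also counts the free motion that is lost when the two move as one at the saddle point, which the electronic energy leaves out.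

In electronic energy the barrier is 6.9 kcal/mol for the acetyl member and 5.9 kcal/mol for the trifluoroacetyl member: 1.0 kcal/mol apart, and so too close to call.

The acetyl member comes to a barrier of 20.0 kcal/mol in free energy, the trifluoroacetyl member to one of 18.6 kcal/mol; the gap is 1.4 kcal/mol, and the lower barrier is the trifluoroacetyl member's.

With the change of the kind of energy the acetyl member's barrier moves by +13.1 kcal/mol and the trifluoroacetyl member's by +12.7 kcal/mol; with its sign, as the trifluoroacetyl member's barrier less the acetyl member's, the gap reads -1.0 kcal/mol and then -1.4 kcal/mol: a move of 0.4 kcal/mol.

With 532 pairs of 359 reactions of this class counted, a barrier's move has a median size of 13.1 kcal/mol, a gap's move one of 0.5 kcal/mol, and eight of ten gaps move by no more than 1.0 kcal/mol; 355 of the pairs have a gap that is called in electronic energy: in free energy the order is kept in 315 of these, turned round in 1 and too close to call in 39; this pair is among those counted.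

Should a further pair of this class come up, the gap in electronic energy stands for the gap in free energy, give or take 1.0 kcal/mol in eight cases of ten; the barriers themselves move at least twice as far: 13.1 kcal/mol in the median against 0.5 kcal/mol; how true the harmonic treatment is lies outside these numbers.

For this pair the gap's move is 0.4 kcal/mol: within the 1.0 kcal/mol that covers eight cases of ten; too close to call in electronic energy, the pair's order is called in free energy: the trifluoroacetyl member has the lower barrier.

How often such an estimate holds was counted on some computed cases of the class; for further cases it may hold less often.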